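What can be read off the drawing alone? The reactant `[O:5]=[CH:9][C@H:6]1[CH2:1]CO1` is a four-membered ring holding one oxygen. Its ring carbon C6 sits next to that oxygen and bears the aldehyde group, made of C9, O5 and the formyl hydrogen H9. The neighbouring ring carbon C1 is a methylene group, and one of its hydrogens is H1. With labels the step is `C1O[C@@H:6]([CH:9]=[O:5])[CH2:1]1>>C1O[CH:6]=[CH:1]1.[H][H].[O+:5]#[C-:9]`.

Which bonds must change? C9-H9 breaks, C1-H1 breaks and C9-C6 breaks, while H9-H1 forms. The drawn products are the unsaturated ring `[CH:1]1=[CH:6]OC1`, dihydrogen `[H][H]` and carbon monoxide `[C-:9]#[O+:5]`. The atoms H1, C1, C6, C9 and H9 make a ring of five atoms in the transition state.

What would one expect without a calculation? The forecaster reasoned that two carbon-hydrogen bonds would have to be given up and a new bond made through a small ring of atoms. It reasoned that neither oxygen would offer much help, so the barrier should be of the size usual for thermal loss of hydrogen from an aldehyde. The forecaster judged the formyl hydrogen to be the most weakly held, so C9-H9 was expected to change before C9-C6. The forecaster pictured hydrogen loss as one stage and the release of carbon monoxide as a second stage. The transition state should then be central, the forecaster thought.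

Each of these claims needs a number, and numbers need conventions. For the energies: unless something else is named, an energy here is an electronic energy at B3LYP-D3(BJ)/def2-SVP in the gas phase, and a barrier is counted from the minimum at the reactant end of the path. For the bonds: charges are IAO charges and bond orders are Wiberg bond orders in the IAO basis.

Where do the atoms stand at the reactant end of the stretch? The two hydrogens and the bond to the aldehyde carbon are the things to look at, and the calculation gives that at 1% of the stretch of the path in which the bonds change the electronic energy at B3LYP-D3(BJ)/def2-SVP in the gas phase is 26.4 kcal/mol above the minimum at the reactant end of the path, with H9-H1 at 1.92 Å (bond order 0.01), C9-H9 at 1.13 Å (0.89), C1-H1 at 1.12 Å (0.94), C9-C6 at 1.87 Å (0.79).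

Next, where is the top? The calculation gives that the transition state comes at 54% of the stretch of the path in which the bonds change. On that position: the blind forecast that the transition state would be central does not hold: judged by how far the bond changes have come, the transition state is late.

How high is it? The calculation gives a 78.0 kcal/mol barrier in electronic energy above the minimum at the reactant end of the path at B3LYP-D3(BJ)/def2-SVP in the gas phase. A second functional on the same geometry gives an 82.0 kcal/mol barrier in electronic energy above the minimum at the reactant end of the path at ωB97M-V/def2-TZVP//B3LYP-D3(BJ)/def2-SVP in the gas phase. On the height: the blind forecast of 78.0 kcal/mol for the barrier in electronic energy above the minimum at the reactant end of the path at B3LYP-D3(BJ)/def2-SVP in the gas phase came out exactly right, which counts as a hit.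

Do the two carbon-hydrogen bonds go their own ways? By the calculation, along the path C9-H9 and C1-H1 change together. What of the bond to the aldehyde carbon? On the sequence: the blind forecast that C9-H9 would change before C9-C6 along the path gets no firm call, as the numbers point both ways: they put C9-C6 ahead at the reactant end of the stretch and C9-H9 ahead at the product end.

How many stages does the path have? On its shape: the forecast that the path would run in two stages does not hold: along the path the bonds change in one stage.

What remains is the product end, where the question is what is left of the old bonds and how the hydrogen molecule stands. There the calculation gives that at 97% of the stretch of the path in which the bonds change the electronic energy at B3LYP-D3(BJ)/def2-SVP in the gas phase is 61.5 kcal/mol above the minimum at the reactant end of the path, with H9-H1 at 0.80 Å (bond order 0.93), C9-H9 at 2.27 Å (0.03), C1-H1 at 2.10 Å (0.04), C9-C6 at 2.38 Å (0.09).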